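`COC[CH2:3][OH:8].C[CH:6]=[O:1]>>COC[CH:3]=[O:8].C[CH2:6][OH:1]`

`Brc1ccc([CH2:3][OH:8])cc1.C[CH:6]=[O:1]>>Brc1ccc([CH:3]=[O:8])cc1.C[CH2:6][OH:1]`

One class holds both reactions shown: taken from left to right as drawn, either one is an uncatalysed transfer of two hydrogens from an alcohol to a carbonyl group.

The single change between the two structures is the group on C3: a methoxymethyl group in the methoxymethyl member, a 4-bromophenyl group in the 4-bromophenyl member. On the left-hand side of each reaction stand two molecules: an alcohol in which C3 carries O8 and H3, with H8 on O8, and a carbonyl compound in which C6, bearing a methyl group, is double-bonded to O1. On the right-hand side stand an aldehyde with its carbonyl group at C3 and O8, and ethanol, in which C6 carries the former H3 and O1 carries the former H8. The right-hand side has the bonds H3-C6 and H8-O1, which the left-hand side lacks; H3-C3 and O8-H8 are gone. C3-O8 rises to a double bond and C6-O1 drops to a single bond. On both sides the changed group is bonded directly to C3, an atom whose bonds change, and it stands apart from C6, which belongs to the other molecule. The methoxymethyl group is attached through its methylene carbon, which carries the ether oxygen; the 4-bromophenyl group is attached through a carbon of its six-membered ring, with the bromine on the ring carbon para to that position.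

The structures of reactants and products were optimised once, at B3LYP-D3(BJ)/def2-SVP, and their harmonic frequencies come from that level too; lower means more negative or less positive, and a lower member is named only where the two differ by more than 1.0 kcal/mol; the four reaction energies are computed at B3LYP-D3(BJ)/def2-SVP for the gas phase; for both members the reaction energy is taken between the separate, relaxed molecules of the two sides, right-hand side less left-hand side; in the free energies the temperature is 298.15 K and each molecule is an ideal gas at 1 atm. In electronic energy the methoxymethyl member shows a reaction energy of 5.0 kcal/mol, the 4-bromophenyl member one of -3.2 kcal/mol: the 4-bromophenyl member is lower in reaction energy by 8.2 kcal/mol. The reaction energies in free energy are 4.9 kcal/mol (the methoxymethyl member) and -2.2 kcal/mol (the 4-bromophenyl member): the 4-bromophenyl member is lower in reaction energy by 7.1 kcal/mol. The 4-bromophenyl member's reaction energy less the methoxymethyl member's equals the energy of an exchange on paper, in which the 4-bromophenyl member's reaction runs forwards and the methoxymethyl member's backwards. From electronic energy to free energy, -0.1 kcal/mol is the shift of the methoxymethyl member's reaction energy and +1.0 kcal/mol that of the 4-bromophenyl member's; the difference was -8.2 kcal/mol and becomes -7.1 kcal/mol: a change of 1.1 kcal/mol. For 242 pairs from 215 reactions of the class, 0.4 kcal/mol is the median size of a difference's change, 0.9 kcal/mol that of a reaction energy's shift; in eight pairs out of ten the change is 0.9 kcal/mol or less; 153 pairs can be ranked in electronic energy, and in free energy the ranking is unchanged in 142, reversed in none and lost, as too close, in 11; this pair was itself counted. Given a further pair from this class, the difference in free energy can be put equal to the one in electronic energy, a rule that is off by 0.9 kcal/mol or less eight times out of ten; in 142 of the 153 ranked pairs the lower member stays the same; one reaction energy alone shifts by 0.9 kcal/mol in the median, at least double the 0.4 kcal/mol of a difference; the counts compare one setting with the other and give no verdict on the harmonic treatment. Carried over unchanged, this pair's difference would be off by 1.1 kcal/mol, outside the 0.9 kcal/mol allowed; the ranking is the same both times: the 4-bromophenyl member lies lower in electronic energy and in free energy.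

How often such an estimate holds was counted on some computed cases of the class; for further cases it may hold less often.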